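`COc1ccc([C@H:8]2[CH:10]=[CH:11][CH2:1][CH:6]=[CH:3]2)cc1`

C8 carries the para-methoxyphenyl group and one hydrogen, H8; opposite it, C1 is a methylene carbon that gives up H1. C8 is bonded to C10 and C3, C1 to C11 and C6, and the two double bonds of the ring are C10-C11 and C6-C3. H8-C8 and C1-H1 break and H8-H1 forms, which turns `COc1ccc([CH:8]2[CH:10]=[CH:11][CH2:1][CH:6]=[CH:3]2)cc1` into `COc1ccc(-c2ccccc2)cc1` and `[H][H]`.

The forecaster pictured both hydrogens leaving together through a single transition state. It reasoned that the aryl group on C8 would weaken the H8-C8 bond and bring the barrier slightly below that of the parent ring. The forecaster argued that the two hydrogens had to approach each other across the ring while the carbons flattened, and that the new bond between them would be only partly formed when the bonds to carbon were largely broken. The forecaster expected the new benzene ring and the strong bond in dihydrogen to outweigh the two lost carbon-hydrogen bonds. It expected the conjugation between the two rings to add further, and the products should lie below the reactant.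

For everything below, energies are given in electronic energy at ωB97M-V/def2-TZVP//B3LYP-D3(BJ)/def2-SVP in the gas phase, unless something else is named, and a barrier is counted from the reactant at its lowest located minimum. The step has to clear a barrier in electronic energy above the reactant at its lowest located minimum at ωB97M-V/def2-TZVP//B3LYP-D3(BJ)/def2-SVP in the gas phase that comes to 48.3 kcal/mol. The blind forecast of 45.0 kcal/mol for the barrier in electronic energy above the reactant at its lowest located minimum at ωB97M-V/def2-TZVP//B3LYP-D3(BJ)/def2-SVP in the gas phase was 3.3 kcal/mol too low. The step comes with a -2.0 kcal/mol reaction energy in electronic energy between the separate, relaxed molecules of the two sides at ωB97M-V/def2-TZVP//B3LYP-D3(BJ)/def2-SVP in the gas phase. The blind forecast of -10.0 kcal/mol for the reaction energy in electronic energy between the separate, relaxed molecules of the two sides at ωB97M-V/def2-TZVP//B3LYP-D3(BJ)/def2-SVP in the gas phase was 8.0 kcal/mol too low.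

Now the same saddle point in other kinds of energy. With zero-point energy included, the calculation arrives at a barrier in electronic energy with zero-point energy above the reactant at its lowest located minimum at ωB97M-V/def2-TZVP//B3LYP-D3(BJ)/def2-SVP in the gas phase that comes to 43.2 kcal/mol. Enthalpy comes next, with a barrier in enthalpy above the reactant at its lowest located minimum at ωB97M-V/def2-TZVP//B3LYP-D3(BJ)/def2-SVP in the gas phase that comes to 42.8 kcal/mol. The harmonic treatment of free energy brings a barrier in free energy (harmonic, 1 atm) above the reactant at its lowest located minimum at ωB97M-V/def2-TZVP//B3LYP-D3(BJ)/def2-SVP in the gas phase that comes to 44.1 kcal/mol.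

The low-mode treatment after Grimme gives each vibration an entropy between that of a harmonic oscillator and that of a free rotor, closer to the rotor the softer the vibration, and leaves zero-point energy and enthalpy harmonic. With that treatment the step shows a barrier in free energy (low modes after Grimme, 1 atm) above the reactant at its lowest located minimum at ωB97M-V/def2-TZVP//B3LYP-D3(BJ)/def2-SVP in the gas phase that comes to 43.8 kcal/mol. The standard state comes last: the harmonic treatment gives a barrier in free energy (harmonic, 1 M) above the reactant at its lowest located minimum at ωB97M-V/def2-TZVP//B3LYP-D3(BJ)/def2-SVP in the gas phase that comes to 44.1 kcal/mol, and the low-mode treatment gives a barrier in free energy (low modes after Grimme, 1 M) above the reactant at its lowest located minimum at ωB97M-V/def2-TZVP//B3LYP-D3(BJ)/def2-SVP in the gas phase that comes to 43.8 kcal/mol.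

Turning to the level of theory, on the geometries optimised at B3LYP-D3(BJ)/def2-SVP, the saddle point's and those of the minima on both sides, the barrier in electronic energy above the reactant at its lowest located minimum in the gas phase comes to 44.9 kcal/mol at B3LYP-D3(BJ)/def2-SVP, 47.3 kcal/mol at B3LYP-D3(BJ)/6-31G(d), 44.6 kcal/mol at PBE0-D3(BJ)/def2-SVP, 50.2 kcal/mol at ωB97X-D/6-311+G(d,p) and 48.3 kcal/mol at ωB97M-V/def2-TZVP. Against the geometry's own level, going from B3LYP-D3(BJ)/def2-SVP to B3LYP-D3(BJ)/6-31G(d)//B3LYP-D3(BJ)/def2-SVP, in electronic energy in the gas phase, raises the barrier, counted from the reactant at its lowest located minimum, by 2.4 kcal/mol. Next, going from B3LYP-D3(BJ)/def2-SVP to PBE0-D3(BJ)/def2-SVP//B3LYP-D3(BJ)/def2-SVP, in electronic energy in the gas phase, moves the barrier, counted from the reactant at its lowest located minimum, by 0.3 kcal/mol, which counts as about the same. Finally, going from B3LYP-D3(BJ)/def2-SVP to ωB97X-D/6-311+G(d,p)//B3LYP-D3(BJ)/def2-SVP, in electronic energy in the gas phase, raises the barrier, counted from the reactant at its lowest located minimum, by 5.3 kcal/mol.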